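How high is the barrier of the step `[CH:1]#[N+:3][CH2-:7].CC[C:6](C1CC1)=[O:9]>>CC[C@@:6]1(C2CC2)[CH:1]=[N:3][CH2:7][O:9]1`, and how far does that number depend on the level of theory?

Let us begin with the bonds. Two bonds have to be made: C1-C6 forms and C7-O9 forms. As drawn, none has to be broken, C1-N3 drops from a triple to a double bond, and C6-O9 drops to a single bond.

Now read the two molecules. In `[CH:1]#[N+:3][CH2-:7]` there are three atoms in a row: C1 carries one hydrogen, N3 stands in the middle with a formal positive charge, and C7 is the methylene end with a formal negative charge. In `CC[C:6](C1CC1)=[O:9]` the carbonyl carbon C6 carries an ethyl group and a cyclopropyl group, and O9 is its oxygen. So C1 ends up on C6, and C7 ends up on O9. The product `CC[C@@]1(C2CC2)C=NCO1` has a five-membered ring, with the ethyl group and the cyclopropyl group on one ring carbon.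

As drawn, from left to right, this step is a 1,3-dipolar cycloaddition of a nitrile ylide to a carbonyl group.

To put an energy on this step, we need the saddle point between the two sides. The saddle point and the minima on both sides were optimised at B3LYP-D3(BJ)/def2-SVP in the gas phase. Every other level that comes up here is a single point on those geometries. That leaves two open questions, and you should keep them apart. What does going from the geometry's own level to each other level do to the barrier? And what value does the barrier take at each level?

The level is B3LYP-D3(BJ)/def2-SVP in the gas phase, the energies are given in electronic energy and a barrier is counted from the separated molecules, unless something else is named.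

Take the shifts one at a time. Begin with the level whose functional bears the same name as the geometry's own. In electronic energy in the gas phase, the change from B3LYP-D3(BJ)/def2-SVP to B3LYP/6-31G(d)//B3LYP-D3(BJ)/def2-SVP raises the barrier, counted from the separated molecules, by 5.3 kcal/mol (this shift includes the effect of dropping the dispersion correction).

Next, keep the basis set and exchange the functional. In electronic energy in the gas phase, the change from B3LYP-D3(BJ)/def2-SVP to PBE0-D3(BJ)/def2-SVP//B3LYP-D3(BJ)/def2-SVP lowers the barrier, counted from the separated molecules, by 1.5 kcal/mol.

Now exchange both the functional and the basis set. In electronic energy in the gas phase, the change from B3LYP-D3(BJ)/def2-SVP to ωB97M-V/def2-TZVP//B3LYP-D3(BJ)/def2-SVP raises the barrier, counted from the separated molecules, by 1.2 kcal/mol.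

Here are the barriers themselves, with the geometry's own level at the head. With the saddle point and the minima on both sides kept as optimised at B3LYP-D3(BJ)/def2-SVP, the barrier in electronic energy above the separated molecules in the gas phase comes to 5.4 kcal/mol at B3LYP-D3(BJ)/def2-SVP, 10.7 kcal/mol at B3LYP/6-31G(d), 3.9 kcal/mol at PBE0-D3(BJ)/def2-SVP, 6.6 kcal/mol at ωB97M-V/def2-TZVP and 6.5 kcal/mol at ωB97X-D/def2-SVP.

The other end of the step raises a question of its own: what energy separates the two sides at each level? The geometry's own level comes with a -48.2 kcal/mol reaction energy in electronic energy between the separate, relaxed molecules of the two sides at B3LYP-D3(BJ)/def2-SVP in the gas phase. In the same order of levels, next comes a -43.8 kcal/mol reaction energy in electronic energy between the separate, relaxed molecules of the two sides at B3LYP/6-31G(d)//B3LYP-D3(BJ)/def2-SVP in the gas phase. The third level brings a -56.9 kcal/mol reaction energy in electronic energy between the separate, relaxed molecules of the two sides at PBE0-D3(BJ)/def2-SVP//B3LYP-D3(BJ)/def2-SVP in the gas phase. The fourth brings a -54.5 kcal/mol reaction energy in electronic energy between the separate, relaxed molecules of the two sides at ωB97M-V/def2-TZVP//B3LYP-D3(BJ)/def2-SVP in the gas phase. The last of the levels brings a -56.0 kcal/mol reaction energy in electronic energy between the separate, relaxed molecules of the two sides at ωB97X-D/def2-SVP//B3LYP-D3(BJ)/def2-SVP in the gas phase.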